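Which groups sit on and next to the reacting atoms? The drawn reaction sets them out: `C[C:8](=O)[O:5]/[C:6](C)=[CH:4]\[C:7](c1cccc([N+](=O)[O-])c1)=[O:2]>>C[C:8](=O)[O:2]/[C:7](c1cccc([N+](=O)[O-])c1)=[CH:4]\[C:6](C)=[O:5]`.

The step drawn here, read from left to right, is a 1,5-shift of an acyl group between the two oxygens of an enol ester of a 1,3-dicarbonyl compound.

Which atom carries the acyl group on the left? O5 does. C8 is the carbonyl carbon of an acetyl group: it bears a methyl group and a doubly bonded oxygen with no label, and its single bond runs to O5. O5 stands on C6, which bears a methyl group and a double bond to C4.

What lies between the two oxygens? C4 is a carbon with one hydrogen, joined to C6 by the double bond and to C7 by a single bond. C7 is a ketone carbon: it bears O2 as its carbonyl oxygen and a phenyl ring with a nitro group in the meta position. As drawn, O5 and C7 stand on the same side of the C4-C6 double bond. Five atoms, O2, C7, C4, C6 and O5, make up the chain that links the two oxygens, and C8 is bonded to one end of it.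

Which bonds change? O5-C8 breaks and O2-C8 forms. C8 keeps its methyl group and its unlabelled oxygen. In the same step, O2-C7 drops to a single bond, C7-C4 rises to a double bond, C4-C6 drops to a single bond and C6-O5 rises to a double bond.

What is new in the product, `C[C:6](=[O:5])/[CH:4]=[C:7](\[O:2][C:8](C)=O)c1cccc([N+](=O)[O-])c1`? C6 is now the carbonyl carbon of a methyl ketone, with O5 as its oxygen. C7 bears the nitrophenyl ring, a double bond to C4 and O2, and O2 carries the acyl group. As drawn, O2 and C6 stand on the same side of the C7-C4 double bond. The methyl group stays on C6 and the ring on C7, so the product is an isomer of the reactant and a different molecule.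

In this class one molecule passes through the saddle point; level, geometries and harmonic frequencies: B3LYP-D3(BJ)/def2-SVP; an ideal gas, 298.15 K, 1 atm; barriers count from the reactant at its lowest located minimum.

A Gibbs free energy of activation adds to the electronic barrier the changes in zero-point energy, thermal enthalpy and, times minus the temperature, entropy.

This reaction's barrier: 12.4 kcal/mol in electronic energy, 13.2 kcal/mol in free energy; the correction is +0.8 kcal/mol.

The entropy term alone comes to +1.9 kcal/mol: a single molecule keeps its translation and nearly all its rotation on the way to the saddle point.

Over 213 counted reactions of the class: a median of +0.7 kcal/mol, -0.2 kcal/mol to +1.6 kcal/mol for four in five; here it lies inside that range.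

A margin of 0.9 kcal/mol around the electronic barrier plus 0.7 kcal/mol took in at least four in five of these reactions: keep it for a further reaction.

Here: 12.4 kcal/mol plus 0.7 kcal/mol makes 13.1 kcal/mol, against 13.2 kcal/mol computed: 0.1 kcal/mol apart, inside the margin.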